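Which groups sit on the reacting atoms of `O=[C:6]1[O:4][CH2:9][C@H:3]1c1ccncc1>>O=[C:6]=[O:4].c1cc([CH:3]=[CH2:9])ccn1`? C3 bears a pyridine ring, joined through the ring carbon across from the ring nitrogen, and also one hydrogen; it is the one stereocentre drawn. C9 is a methylene carbon with two hydrogens and no further group. C6 bears a carbonyl oxygen, which carries no label. O4 has only its two neighbours in the ring, C6 and C9.

What is the reactant, and what comes out of it? The reactant `O=C1OC[C@H]1c1ccncc1` holds a four-membered ring of three carbons and one oxygen, with a carbonyl group as one ring member and a pyridine ring as its one substituent. On the right of the arrow stand two separate molecules: carbon dioxide, `O=[C:6]=[O:4]`, and a pyridine with a vinyl group on it, `c1cc([CH:3]=[CH2:9])ccn1`.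

As drawn, from left to right, this step is a loss of carbon dioxide from a beta-lactone ([2+2] cycloreversion to an alkene).

Which bonds change? The ring has four sides, and two of them, which share no atom, are cut: C3-C6 breaks and C9-O4 breaks. The other two sides remain and change their drawn order: C3-C9 rises to a double bond and O4-C6 rises to a double bond. All four ring atoms stay bonded to one partner, so the ring falls into two pieces of two atoms each.

Where does each atom end up? C6 leaves with O4 and the carbonyl oxygen, and it stands between those two oxygens in the linear carbon dioxide as drawn. C3 stays on the pyridine ring and keeps its hydrogen, now with three neighbours and no stereocentre. C9 becomes the methylene end of the vinyl group. The pyridine ring itself is drawn alike on both sides of the arrow, and its nitrogen takes part in none of the listed bond changes.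

A bond's progress is the share made of its change in Wiberg bond order from end to end of the path; the energies, electronic, in the gas phase, at B3LYP-D3(BJ)/def2-SVP, count from the minimum at the reactant end of the path. This step's barrier is 37.9 kcal/mol and its reaction energy -19.1 kcal/mol. At the saddle point C3-C6 measures 1.90 Å (bond order 0.44) and C9-O4 measures 2.00 Å (bond order 0.32).

The 142 steps of its class, computed alike, have a median of 59% for how far the two breaking bonds have come at the saddle point, and eight of ten lie between 57% and 60%; here it is 59% on the mean: this step lies at that median. Up to a reaction energy of -14.7 kcal/mol, their median, these steps make up the more downhill half, with saddle points at a median of 59%; the other half at 59%: within a point of each other: in this class the two halves do not part; this step is of the more downhill half. Three classes, computed alike and ordered by their median reaction energies, each with that median and, behind it, the median of how far the bonds have come at its saddle points: a Diels-Alder reaction, 3,848 steps: -34.9 kcal/mol, 35%; this step's class, 142 steps: -14.7 kcal/mol, 59%; a loss of dinitrogen from a 2,5-disubstituted tetrazole to a nitrile imine, 74 steps: +20.4 kcal/mol, 68%. In 0 of every 100 steps of this step's class the bond that stands in C3-C6's place is further along at the saddle point than the one in C9-O4's, in 98 the other way round; in 2 the two are level or no call can be made; for this step no call can be made. On a next step of this step's class allow for 2 points to either side of the class's median: eight of ten or more of its steps lie within that.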